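`O=[C:9]([CH:5]=[N+:7]=[N-:8])[CH2:1]Oc1ccccc1>>[N:8]#[N:7].O=[C:9]=[CH:5][CH2:1]Oc1ccccc1`

`O=[C:9]([CH:5]=[N+:7]=[N-:8])[CH2:1]C1OCCO1>>[N:8]#[N:7].O=[C:9]=[CH:5][CH2:1]C1OCCO1`

Read from left to right, both reactions drawn here are of one class: each is a Wolff rearrangement.

The single change between the two structures is the group on C1: the phenoxy member carries a phenoxy group there, the 1,3-dioxolan-2-yl member a 1,3-dioxolan-2-yl group. In the phenoxy member, an oxygen atom links C1 to a benzene ring. In the 1,3-dioxolan-2-yl member, C1 is bonded directly to a carbon of a five-membered ring, the one that stands between the ring's two oxygen atoms. The remainder of each reactant is the same diazo ketone: C9 is the carbonyl carbon, bonded to its oxygen, to the methylene carbon C1 and to C5, and C5 carries one hydrogen and the diazo unit of N7 and N8. In each reaction one bond forms and two break: C1-C5 forms, C1-C9 breaks and C5-N7 breaks. The varied group therefore sits directly on an atom that changes its bonds, and it stays on C1 in the product. C9-C5 rises to a double bond, and N7-N8 to a triple bond. The products are dinitrogen, made up of N7 and N8, and a ketene in which C9 is doubly bonded to its oxygen and to C5, with C5 bonded to C1.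

Gaps of 1.0 kcal/mol or less are left uncalled; both levels use one set of geometries, optimised at B3LYP-D3(BJ)/def2-SVP; the two barriers have the same kind of zero: the reactant at its lowest located minimum; the numbers compared are electronic energies in the gas phase.

The barriers at B3LYP-D3(BJ)/def2-SVP are 47.3 kcal/mol for the phenoxy member and 44.4 kcal/mol for the 1,3-dioxolan-2-yl member; the 1,3-dioxolan-2-yl member's is the lower by 2.9 kcal/mol.

For the phenoxy member the barrier at ωB97M-V/def2-TZVP is 39.7 kcal/mol, for the 1,3-dioxolan-2-yl member it is 32.4 kcal/mol: the 1,3-dioxolan-2-yl member has the lower barrier, by 7.3 kcal/mol.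

Going from B3LYP-D3(BJ)/def2-SVP to ωB97M-V/def2-TZVP, the barrier of the phenoxy member moves by -7.6 kcal/mol, that of the 1,3-dioxolan-2-yl member by -12.0 kcal/mol; the gap between the two, counted as the 1,3-dioxolan-2-yl member's barrier less the phenoxy member's, changes from -2.9 kcal/mol to -7.3 kcal/mol, by 4.4 kcal/mol.

Taking the counted pairs of the class together, 65 pairs of 69 reactions, a single barrier moves by a median of 10.3 kcal/mol, the gap of a pair by a median of 1.4 kcal/mol, signs left aside; eight of ten gaps stay within 2.6 kcal/mol; of the 24 pairs whose gap is called at B3LYP-D3(BJ)/def2-SVP, the order at ωB97M-V/def2-TZVP is the same in 18, the reverse in 1 and too close to call in 5; the class's count takes in this pair too.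

With a further pair of the class in view, what the gap is at B3LYP-D3(BJ)/def2-SVP serves as the estimate at ωB97M-V/def2-TZVP, and eight of ten stay within 2.6 kcal/mol of that; against a gap's 1.4 kcal/mol, a barrier's own median move is 10.3 kcal/mol: twice as much or more; how true either level is lies outside these numbers.

With 4.4 kcal/mol, the move of this pair's gap lies beyond the allowance of 2.6 kcal/mol; and the order stands: the lower barrier is the 1,3-dioxolan-2-yl member's at B3LYP-D3(BJ)/def2-SVP and at ωB97M-V/def2-TZVP.

How often such an estimate holds was counted on some computed cases of the class; for further cases it may hold less often.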